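`CC[N+:8](=[CH2:1])[O-:7].N#C/[CH:6]=[CH:4]/C#N`

One group on N8 is all that changes between these two structures. The ethyl member starts from `C=[N+]([O-])CC`, the phenyl member from `C=[N+]([O-])c1ccccc1`, and both meet the same partner, `N#C/C=C/C#N`. Here is the ethyl reaction as drawn: `CC[N+:8](=[CH2:1])[O-:7].N#C/[CH:6]=[CH:4]/C#N>>CC[N:8]1[CH2:1][C@H:6](C#N)[C@@H:4](C#N)[O:7]1`. What do you see happening? C1 bonds to C6 and O7 bonds to C4, and a ring of five atoms closes, holding N8, C1, C6, C4 and O7. C1-N8 drops to a single bond, and so does C6-C4. The phenyl reaction is drawn the same way, with the phenyl group in place of the ethyl group.

Where does the varied group sit relative to all this? On N8. That atom forms neither of the new bonds, yet it is bonded directly to C1 and to O7, and each of those two does form one. The group therefore stands one atom away from both new bonds. That leaves you with two questions. What does the swap do to the barrier? And what does it do to the new bonds at the transition state?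

Begin with the energy. Unless something else is named, an energy here is an electronic energy at ωB97M-V/def2-TZVP on geometries from B3LYP-D3(BJ)/def2-SVP in the gas phase and a barrier is counted from the separated molecules. In the calculation, going from the ethyl member to the phenyl member lowers the barrier in electronic energy above the separated molecules at ωB97M-V/def2-TZVP//B3LYP-D3(BJ)/def2-SVP in the gas phase by 1.5 kcal/mol, from 4.6 kcal/mol to 3.1 kcal/mol.

Now go to the saddle point of each member. N8 is bonded to both C1 and O7, and you need to look at both C1-C6 and O7-C4. How long are they in each member? The optimised ethyl structure shows lengths of 2.07 Å for C1-C6 and 2.03 Å for O7-C4 at the transition state of the ethyl member. The phenyl member has lengths of 2.10 Å for C1-C6 and 2.10 Å for O7-C4 at the transition state of the phenyl member.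

One convention before you compare the two: the bond orders are of Wiberg's kind, in the IAO basis, at B3LYP-D3(BJ)/def2-SVP. Set the members side by side, and the two members are about the same in the C1-C6 distance, the mean share of their change in bond order that the two forming bonds have made and the synchronicity, all at the transition state. Where, then, do they differ? At the other new bond: O7-C4 at the transition state of the phenyl member, 2.10 Å, is longer than that bond at the transition state of the ethyl member, 2.03 Å.

And where does each step end? Follow each path on to its product, `CCN1C[C@H](C#N)[C@@H](C#N)O1` for the ethyl member and `N#C[C@H]1CN(c2ccccc2)O[C@@H]1C#N` for the phenyl member. For these two products, the reaction energy in electronic energy between the separate, relaxed molecules of the two sides at ωB97M-V/def2-TZVP//B3LYP-D3(BJ)/def2-SVP in the gas phase for the ethyl member, -31.6 kcal/mol, is higher than that for the phenyl member, -34.5 kcal/mol.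

Does the O7-C4 distance at the transition state go with the barrier in this pair?

In this pair the lower barrier in electronic energy above the separated molecules at ωB97M-V/def2-TZVP//B3LYP-D3(BJ)/def2-SVP in the gas phase goes with the longer O7-C4 distance at the transition state.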